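`CC(C)(C)/[CH:4]=[CH:3]/[CH2:5][Si:9](F)(F)F>>CC(C)(C)[C@H:4]([CH:3]=[CH2:5])[Si:9](F)(F)F`

`C/[CH:4]=[CH:3]/[CH2:5][Si:9](F)(F)F>>C[C@H:4]([CH:3]=[CH2:5])[Si:9](F)(F)F`

As drawn, from left to right, either reaction is a 1,3-silyl shift of an allylsilane.

Both reactions share one reacting framework: a silicon atom, Si9, carries three fluorine atoms and is bonded to the methylene carbon C5 of an allyl chain, in which C5 is singly bonded to C3 and C3 is doubly bonded to C4. Each reactant is an allylsilane with a trifluorosilyl group at one end of that chain. In the tert-butyl member and the methyl member alike, Si9-C4 forms and Si9-C5 breaks. In the same step, C5-C3 rises to a double bond and C3-C4 drops to a single bond. The three silicon-fluorine bonds stay as drawn, and so does the bond from C4 to the group that varies. That one group stands directly on C4, the atom that gains the bond to silicon: the tert-butyl member carries a tert-butyl group there, the methyl member a methyl group. Each product is again an allylsilane, now with a vinyl group made up of C3 and the methylene end C5. Its C4 bears that vinyl group, the trifluorosilyl group, one hydrogen and the varied group, and this stereocentre is drawn as a single configuration.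

Two barriers that lie 1.0 kcal/mol or less apart count as too close to call; either member's barrier starts from the reactant at its lowest located minimum; all barriers here come from one level, B3LYP-D3(BJ)/def2-SVP, in the gas phase; the geometries come from B3LYP-D3(BJ)/def2-SVP for both kinds of energy, the harmonic frequencies from the same level; the free energies are for 298.15 K, each molecule taken as an ideal gas at 1 atm.

The barriers in electronic energy are 45.8 kcal/mol for the tert-butyl member and 47.1 kcal/mol for the methyl member; between the two lies a gap of 1.3 kcal/mol, the tert-butyl member being the lower.

In free energy, the tert-butyl member has a barrier of 47.7 kcal/mol and the methyl member one of 48.3 kcal/mol; at 0.6 kcal/mol apart the two are too close to call.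

From electronic energy to free energy the tert-butyl member's barrier moves by +1.9 kcal/mol and the methyl member's by +1.2 kcal/mol: the gap (the methyl member's barrier less the tert-butyl member's) goes from +1.3 kcal/mol to +0.6 kcal/mol and so moves by 0.7 kcal/mol.

With 245 pairs of 186 reactions of this class counted, a single barrier moves by a median of 0.4 kcal/mol, the gap of a pair by a median of 0.3 kcal/mol, signs left aside; eight of ten gaps keep within 0.6 kcal/mol; of the 158 pairs whose gap is called in electronic energy, the order is kept in free energy by 145, turned round by none and too close to call for 13; this pair is one of those counted.

If a further pair of this class is in question, what the gap is in electronic energy serves as the estimate in free energy, and 0.6 kcal/mol is what eight of ten keep within; a barrier by itself moves by 0.4 kcal/mol in the median, more than a gap (0.3 kcal/mol) but less than twice as far; how true the harmonic treatment is lies outside these numbers.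

Here the gap moves by 0.7 kcal/mol and so lies beyond the 0.6 kcal/mol that eight of ten keep; the tert-butyl member has the lower barrier in electronic energy; in free energy the two are too close to call.

How often such an estimate holds was counted on some computed cases of the class; for further cases it may hold less often.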